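`COC(=O)[C:2]1=[C:3](c2cccc(Cl)c2)[CH2:1][S:7](=O)(=O)[CH2:5]1`

The bonds C1-S7, C5-S7, C1-C3, C2-C5 and C3-C2 are the ones that change in `COC(=O)[C:2]1=[C:3](c2cccc(Cl)c2)[CH2:1][S:7](=O)(=O)[CH2:5]1>>COC(=O)[C:2]([C:3](c1cccc(Cl)c1)=[CH2:1])=[CH2:5].O=[S:7]=O`. The step drawn here, read from left to right, is a cheletropic loss of sulfur dioxide from a 3-sulfolene to a diene.

What is the starting molecule? It is a five-membered ring of four carbons and one sulfur. S7 is bonded to the methylene carbons C1 and C5. C1 is bonded to C3 and C5 to C2, and C2 and C3 share the one double bond of the ring. S7 also carries two oxygens, each joined to it by a double bond, which makes it a sulfonyl group within the ring.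

What sits on the reacting carbons? C2 carries a methyl ester group, attached through its carbonyl carbon. C3 carries a meta-chlorophenyl group. C1 and C5 each bear two hydrogens and have no substituent. C1 is thus the methylene next to the aryl-bearing carbon, and C5 the methylene next to the ester-bearing carbon. The two bonds to sulfur therefore lie in different surroundings, one on each side of S7.

Which bonds are lost? Two bonds break, C1-S7 and C5-S7. Both belong to S7, which departs with its two oxygens as sulfur dioxide, and the ring opens.

What becomes of the four carbons? No pair of atoms becomes newly bonded. C1-C3 rises to a double bond, C2-C5 rises to a double bond, and C3-C2 drops to a single bond. The new molecule is an open-chain diene with two methylene ends, C1 and C5, and its ester and aryl groups stand on the two inner carbons.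

The geometries come from B3LYP-D3(BJ)/def2-SVP; the barriers, electronic energies in the gas phase, count from the reactant at its lowest located minimum. This step's barrier is 32.0 kcal/mol at M06-2X/def2-TZVP and 33.8 kcal/mol at ωB97M-V/def2-TZVP: it moves by +1.8 kcal/mol. The class's own record, 477 steps computed alike: a median move of +2.1 kcal/mol, eight of ten from +1.7 kcal/mol to +2.7 kcal/mol: this step lies inside that span. The barrier at M06-2X/def2-TZVP with the class's median added came within 0.6 kcal/mol of the barrier at ωB97M-V/def2-TZVP in eight of ten or more of these steps: allow for as much on a next step of the class. On this step itself 32.0 kcal/mol with the median added gives 34.1 kcal/mol, 0.3 kcal/mol from the 33.8 kcal/mol at ωB97M-V/def2-TZVP: within that allowance.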